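The reactant end of the path holds two molecules, `[BH3-][NH2+]C1CCCC1` and `C=NC`, and every bond is still as drawn. With the reacting atoms labelled, the step reads `C1CCC([NH2+:4][BH3-:5])C1.C[N:2]=[CH2:9]>>C1CCC([NH:4][BH2:5])C1.C[NH:2][CH3:9]`. As drawn, from left to right, this step is a transfer of two hydrogens from an amine borane to an imine.

In the first molecule a five-membered carbon ring carries nitrogen N4 on one of its carbons. N4 bears a formal positive charge, and it holds H4, a second hydrogen and the boron atom B5. B5 bears a formal negative charge and holds three hydrogens, H5 among them. In the second molecule N2 carries a methyl group and is joined by a double bond to C9, a methylene end.

Across the arrow, H4 moves from N4 to N2. H5 moves from B5 to C9. Two bonds form, H4-N2 and H5-C9, and two break, H4-N4 and B5-H5. C9-N2 drops to a single bond. On the right of the arrow C9 is a methyl group, so N2 carries two methyl groups and the former H4. N4 keeps its ring carbon, its other hydrogen and B5, which keeps two hydrogens, and both formal charges are gone.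

For the energies, what follows is electronic energy at B3LYP-D3(BJ)/def2-SVP in the gas phase, with each barrier counted from the complex of the two partners, wherever nothing else is named. The charges are IAO charges and the bond orders are of Wiberg's kind, in the IAO basis. The atoms to look at are H4 and H5. The point at 5% of the stretch of the path in which the bonds change has an electronic energy at B3LYP-D3(BJ)/def2-SVP in the gas phase of 10.7 kcal/mol above the complex of the two partners, with 1.66 Å for H4-N2 (bond order 0.14), 2.05 Å for H5-C9 (0.06), 1.05 Å for H4-N4 (0.75), 1.23 Å for B5-H5 (0.90).

Where along the stretch does the transition state lie? The transition state comes at 45% of the stretch of the path in which the bonds change.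

How high is it? The climb comes out as an 18.7 kcal/mol barrier at B3LYP-D3(BJ)/def2-SVP in the gas phase, in electronic energy, above the complex of the two partners. Beside it stands a 23.6 kcal/mol barrier at ωB97M-V/def2-TZVP//B3LYP-D3(BJ)/def2-SVP in the gas phase, in electronic energy, above the complex of the two partners.

How far have the four bonds come at the transition state? Early or late is judged here by the bond orders: on average the four forming and breaking bonds have come 38% of their way at the transition state (early under 40%, late over 60%), which makes it early; the place on the way, in per cent of the stretch, is a second measure.

Does any one of the four stand ahead of the others there? At the transition state, H4-N2, H5-C9, H4-N4 and B5-H5 are about equally far along.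

Do the two new bonds, H4-N2 and H5-C9, change one after the other, or as a pair? Along the path H4-N2 and H5-C9 change together.

At what point of the stretch do these two reach the middle of their change? H4-N2 has made half of its change by 49% of the stretch of the path in which the bonds change, and H5-C9 has made half of its change by 52% of that stretch.

And the two bonds that break, H4-N4 and B5-H5: at what point do they reach the middle of theirs? H4-N4 has made half of its change by 49% of that stretch, and B5-H5 has made half of its change by 50% of that stretch.

Then the eye goes back to N4 and B5, the atoms that lose H4 and H5. The point at 98% of the stretch of the path in which the bonds change has an electronic energy at B3LYP-D3(BJ)/def2-SVP in the gas phase of 12.1 kcal/mol below the complex of the two partners, with 1.01 Å for H4-N2 (bond order 0.88), 1.12 Å for H5-C9 (0.87), 2.00 Å for H4-N4 (0.04), 1.93 Å for B5-H5 (0.07). The path goes on beyond the point at 98% of that stretch: the energy there is still 10.0 kcal/mol above the minimum at the product end of the path. The calculation gives a reaction energy of -22.1 kcal/mol at B3LYP-D3(BJ)/def2-SVP in the gas phase, in electronic energy, between the minima at the two ends of the path.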